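Student: If a paper quotes a barrier for this vinyl shift, how do I know what the number is worth at another level of theory?

Tutor: Start with the structures. The reactant is `C=[CH:7][C:3](=[O:2])[CH:5]=[C:8](N)N`. The carbonyl carbon C3 carries the oxygen O2, the vinyl group through C7, and the alkene carbon C5. C5 is doubly bonded to C8, and C8 bears two amino groups. The product is `C=[CH:7][C:8](N)(N)[CH:5]=[C:3]=[O:2]`. Here the vinyl group sits on C8, beside the two amino groups, and C5, C3 and O2 make up a ketene end.

Reading one drawing against the other, C8-C7 forms and C3-C7 breaks. C3-C5 rises to a double bond, and C8-C5 drops to a single bond. The vinyl carbon C7 thus passes from C3 to C8 across C5. At the saddle point four of the five labelled atoms form a ring, C3, C5, C8 and C7, while O2 stands outside it.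

How high is the climb to such a ring, and what does the choice of level do to it? One convention comes ahead of any energy: the level is B3LYP-D3(BJ)/def2-SVP in the gas phase and the energies are given in electronic energy, unless something else is named; a barrier is counted from the minimum at the reactant end of the path. The saddle point and the minima on both sides were optimised there, and every other level is a single point on those geometries.

Take the shifts in turn, beginning with the dispersion term. The calculation finds that at B3LYP-D3(BJ)/def2-SVP, in electronic energy, the D3(BJ) dispersion term moves the barrier, counted from the minimum at the reactant end of the path, by 0.8 kcal/mol, which counts as about the same. Then comes the other named level, where in electronic energy in the gas phase, the change from B3LYP-D3(BJ)/def2-SVP to M06-2X/def2-TZVP//B3LYP-D3(BJ)/def2-SVP raises the barrier, counted from the minimum at the reactant end of the path, by 2.5 kcal/mol.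

Now the barriers themselves. For this migration, the barrier in electronic energy above the minimum at the reactant end of the path in the gas phase, always with the saddle point and the minima on both sides as optimised at B3LYP-D3(BJ)/def2-SVP, comes to 62.4 kcal/mol at B3LYP-D3(BJ)/def2-SVP, 63.2 kcal/mol at B3LYP/def2-SVP and 64.9 kcal/mol at M06-2X/def2-TZVP.

What of the ketene against the starting enone? The geometry's own level yields a reaction energy in electronic energy between the minima at the two ends of the path at B3LYP-D3(BJ)/def2-SVP in the gas phase that comes to 25.7 kcal/mol. With the dispersion term left out, the same pair of minima shows a reaction energy in electronic energy between the minima at the two ends of the path at B3LYP/def2-SVP//B3LYP-D3(BJ)/def2-SVP in the gas phase that comes to 26.1 kcal/mol. The last single points return a reaction energy in electronic energy between the minima at the two ends of the path at M06-2X/def2-TZVP//B3LYP-D3(BJ)/def2-SVP in the gas phase that comes to 20.7 kcal/mol.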